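Groups first, in `CN1[CH2:4][C:3](c2cccc(F)c2)=[C:2](C)[CH2:5]1>>Cn1[cH:4][c:3](-c2cccc(F)c2)[c:2](C)[cH:5]1.[H][H]`: a methyl group sits on the ring nitrogen, and that nitrogen is flanked by the two methylene carbons C4 and C5, the reacting atoms. C4 is bonded to C3, which bears a phenyl ring with a fluorine in the meta position; C5 is bonded to C2, which bears a methyl group, and C3 and C2 share the double bond of the ring. The step drawn here, read from left to right, is a loss of dihydrogen from a five-membered ring (a 1,4-elimination across the ring). Each methylene carbon gives up one hydrogen: H4-C4 breaks and C5-H5 breaks, and H4 and H5 join in the new H4-H5 bond of dihydrogen, `[H][H]`. Within the ring, C4-C3 and C2-C5 each gain double-bond character, and C3-C2 drops to a single bond. The product, `C[c:2]1[cH:5]n(C)[cH:4][c:3]1-c1cccc(F)c1`, is a pyrrole, with C4 and C5 each now bearing one hydrogen. Both barriers are electronic energies in the gas phase, counted from the reactant at its lowest located minimum, on geometries from B3LYP-D3(BJ)/def2-SVP. -0.9 kcal/mol: by so much this step's barrier moves from M06-2X/def2-TZVP, 49.0 kcal/mol, to ωB97M-V/def2-TZVP, 48.1 kcal/mol. The moves of 266 steps computed alike in its class have the median -1.1 kcal/mol; eight of ten are found in the span from -1.7 kcal/mol to -0.9 kcal/mol: this step lies at the upper edge of that span. Take what M06-2X/def2-TZVP gives for the barrier of a next step computed alike, add the class's median, and the result estimates the ωB97M-V/def2-TZVP barrier within an allowance of 0.6 kcal/mol: eight of ten or more of the counted steps lay inside. Left as they are, this step's two barriers are 0.9 kcal/mol apart; counting the median in, the sum is 47.9 kcal/mol, the distance 0.2 kcal/mol: within the allowance. This step belongs to the 266 steps counted.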